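At the reactant end of the path lies one anion, and the step drawn from it reads `COC[C:2](=[O:9])[CH2:3][C:5](=[O:6])[O-:4]>>COC[C:2]([O-:9])=[CH2:3].[C:5](=[O:6])=[O:4]`. The step drawn here, read from left to right, is a loss of carbon dioxide from a beta-keto carboxylate.

Read the left side atom by atom. C2 is a ketone carbon, double-bonded to O9 and joined to C3 on one side and to a methoxymethyl group on the other. C3 is a methylene carbon between C2 and C5. C5 is the carboxylate carbon, double-bonded to O6 and single-bonded to O4, and O4 carries the negative charge as drawn. On the right side stand two species: the anion `[CH2:3]=[C:2]([O-:9])COC`, with the charge on O9 and a double bond between C2 and C3, and carbon dioxide, `[O:6]=[C:5]=[O:4]`, which holds C5, O4 and O6.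

One bond breaks as drawn, C5-C3. C3-C2 rises to a double bond, C2-O9 drops to a single bond and O4-C5 rises to a double bond.

Two conventions come in here. Unless the sentence names something else, read every energy as electronic energy at B3LYP-D3(BJ)/ma-def2-SVP (with p functions on hydrogen) in a conductor-like polarizable continuum model of water and every barrier as measured from the minimum at the reactant end of the path; the geometries were optimised in that medium too. By bond order is meant the Wiberg bond order in the IAO basis, by charge the IAO charge. Along the path the bonds change in one stage.

Take C5-C3 as the bond to watch. What are its length and bond order on the climb, and what energy goes with them? At 25% of the stretch of the path in which the bonds change, the electronic energy at B3LYP-D3(BJ)/ma-def2-SVP (with p functions on hydrogen) in a conductor-like polarizable continuum model of water is 10.3 kcal/mol above the minimum at the reactant end of the path, with C5-C3 at 1.88 Å (bond order 0.68).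

And further along, what has become of the distance between C5 and C3? At 74% of that stretch the energy is 23.1 kcal/mol, with C5-C3 at 2.44 Å (bond order 0.20). Over the whole step the calculation finds a 22.3 kcal/mol reaction energy at B3LYP-D3(BJ)/ma-def2-SVP (with p functions on hydrogen) in a conductor-like polarizable continuum model of water, in electronic energy, between the minima at the two ends of the path.

Where does the transition state lie? The transition state comes at 82% of the stretch of the path in which the bonds change.

At what point of the stretch has C5-C3 gone through the middle of its change? C5-C3 is half changed at 47% of that stretch.

How far has the bond change come at the transition state? Judged by how far the bond change has come at the transition state, 86% (under 40% early, over 60% late), the transition state is late; the per cent of the stretch says where it lies on the way, which is another measure.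

How high does the transition state stand above the reactant end? The step has a barrier of 23.4 kcal/mol at B3LYP-D3(BJ)/ma-def2-SVP (with p functions on hydrogen) in a conductor-like polarizable continuum model of water, in electronic energy, above the minimum at the reactant end of the path. Beside it stands a barrier of 23.3 kcal/mol at ωB97M-V/def2-TZVP//B3LYP-D3(BJ)/ma-def2-SVP (with p functions on hydrogen) in a conductor-like polarizable continuum model of water, in electronic energy, above the minimum at the reactant end of the path.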